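The forecaster's first thought on seeing `C=[CH:4][N:9](C)[C:6](C)=O` next to `C=[C:4]=[N:9]C` and `C[CH:6]=O` would be the size of the ring. Let us put that on the board ourselves. H4 sits on C4, C4 is bonded to N9, and N9 is bonded to C6. In the products the former H4 sits on C6, and the two fragments are separate molecules. So C4-H4 breaks, N9-C6 breaks, and C6-H4 forms. The reacting atoms H4, C4, N9 and C6 make a ring of four atoms at the saddle point.

Now the reasoning as it was made from the structures alone. The forecaster reasoned that a four-membered arrangement gives the hydrogen poor overlap at both of its partial bonds, so that the barrier should be very high. The forecaster argued that both bonds to be given up are strong ones. It thought that a vinylic bond to hydrogen is stiffer than an alkyl one, and it thought that the amide bond has partial double character which should make the acetyl group resist departure. The forecaster judged that the products should lie well above the reactant, and it reasoned that the four-centre geometry would demand a good deal of distortion before any bonding to C6 could begin. The forecaster concluded that the transition state should therefore be late. It pictured H4 well over toward C6, and it expected C4-H4 to be clearly stretched and N9-C6 to be close to broken.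

We turn to the geometry at the saddle point. The calculation gives lengths of 1.34 Å for C6-H4 and 1.42 Å for C4-H4 and 1.92 Å for N9-C6 at the transition state. For the two bonds to the hydrogen, C4-H4 at the transition state, 1.42 Å, is longer than C6-H4, 1.34 Å.

Next we ask how much bonding is left in each. A word on definitions: the charges are IAO charges and the bond orders are of Wiberg's kind, in the IAO basis, at B3LYP-D3(BJ)/def2-SVP on the data set's geometries. The calculation gives a C6-H4 bond order of 0.46 at the transition state, and for the two bonds that break, the bond order of C4-H4 at the transition state, 0.37, and that of N9-C6, 0.42, are about the same. The bond between N9 and C4 is the one that stays in the ketenimine fragment, and the calculation gives it an N9-C4 bond order of 1.40 at the transition state. On how far each breaking bond has come: C4-H4 has made 61% of its change in bond order, and N9-C6 has made 62% of its change in bond order. The calculation puts it this way: at the transition state, N9-C6 and C4-H4 are about equally far along. For the new bond, C6-H4 has made 51% of its change in bond order at the transition state. As an average, the three forming and breaking bonds have made 58% of their change in bond order on average.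

What does the hydrogen look like in the ring? The calculation gives a charge of 0.07 e on H4, with a charge of 0.38 e on C6 and a charge of -0.33 e on N9.

Only now do we need energies, and we fix the convention before we write one down: barriers are counted from the reactant as the data set optimised it on its own; unless something else is named they are given in electronic energy, in the gas phase, at B3LYP-D3/TZVP. The energies are the RGD1 data set's own, at B3LYP-D3/TZVP; the set assigned the saddle point to this reaction with a trained classifier and reports no path followed from it at a DFT level; bond orders and charges are ours, at B3LYP-D3(BJ)/def2-SVP on the data set's geometries. For the climb the calculation gives a barrier of 92.0 kcal/mol in electronic energy at B3LYP-D3/TZVP in the gas phase (above the reactant as the data set optimised it on its own). Between the two sides of the equation it gives a reaction energy of 40.4 kcal/mol in electronic energy at B3LYP-D3/TZVP in the gas phase (between the molecules of the two sides, each as the data set optimised it on its own). For the way back, from ketenimine and acetaldehyde, it gives a reverse barrier of 51.6 kcal/mol in electronic energy at B3LYP-D3/TZVP in the gas phase (above the separate products, each as the data set optimised it on its own).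

That leaves the four guesses, and we take them one at a time. On the height of the barrier: the blind forecast of 72.0 kcal/mol for the barrier in electronic energy at B3LYP-D3/TZVP in the gas phase (above the reactant as the data set optimised it on its own) came out 20.0 kcal/mol too low. On the bond to hydrogen that breaks: the blind forecast of 1.50 Å for C4-H4 at the transition state came out 0.08 Å too long, which counts as a hit. On the amide bond: the forecast of 1.95 Å for N9-C6 came out 0.03 Å too long, which counts as a hit. On the look of the saddle point: the blind forecast that the transition state would be late does not hold: the saddle point is central.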